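`[OH:6][CH3:4].[H]/[N:8]=[C:3](\C)N(C)C`

What does this transfer of two hydrogens from methanol to an amidine look like from its structures, how far apart do its barriers lie between two kinds of calculation, and what allowance does its class give for a next step? On one side, carbon C4 of methanol carries the hydroxyl oxygen O6 and three hydrogens, H4 among them, and O6 carries H6; on the other, carbon C3 of the amidine carries a methyl group and a dimethylamino group besides its double bond to N8, and N8 carries one hydrogen. The reaction as drawn is `[OH:6][CH3:4].[H]/[N:8]=[C:3](\C)N(C)C>>[O:6]=[CH2:4].CN(C)[CH:3](C)[NH2:8]`. This step is classed by the bonds that change in it: a carbon-hydrogen bond forms, a hydrogen-nitrogen bond forms, a carbon-hydrogen bond breaks, a hydrogen-oxygen bond breaks, a carbon-oxygen single bond becomes a double bond and a carbon-nitrogen double bond becomes a single bond; the other members are steps that start from two molecules, taken from a public data set and computed anew, that share this pattern. Of a structure only the changing bonds, and which of them have an atom in common, decide on membership; 8 non-hydrogen atoms is the largest member's size.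

H4 is the hydrogen taken from carbon: C4-H4 breaks and C3-H4 forms. H6 is the hydrogen taken from oxygen: O6-H6 breaks and N8-H6 forms. C4-O6 rises to a double bond, and C3-N8 drops to a single bond. At the saddle point the reacting atoms form a ring of six atoms: O6, C4, H4, C3, N8 and H6. Formaldehyde, `[CH2:4]=[O:6]`, is one product, with two hydrogens on C4 and none on O6. In the other product, `C[CH:3]([NH2:8])N(C)C`, C3 bears the methyl group, the dimethylamino group, N8 and the former H4, and N8 is an amino group with two hydrogens, the former H6 among them.

On geometries from B3LYP-D3(BJ)/def2-SVP throughout: electronic energies in the gas phase, with barriers from the separated molecules. Between B3LYP-D3(BJ)/def2-SVP and ωB97M-V/def2-TZVP this step's barrier moves by +10.4 kcal/mol: from 22.8 kcal/mol to 33.2 kcal/mol. Its class, 31 steps computed alike, has a median of +10.7 kcal/mol for that change, with eight of ten from +9.0 kcal/mol to +11.2 kcal/mol: this step lies inside that span. Take the barrier at B3LYP-D3(BJ)/def2-SVP of a next step computed alike and add the median of its class; the barrier at ωB97M-V/def2-TZVP should lie within 1.7 kcal/mol of that: eight of ten or more of the counted steps lay inside. With nothing added this step's barriers at B3LYP-D3(BJ)/def2-SVP and at ωB97M-V/def2-TZVP lie 10.4 kcal/mol apart; with the median added the sum reads 33.5 kcal/mol and misses by 0.3 kcal/mol: within the allowance. This step is itself among the 31 steps counted.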